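`CC(C)(C)[C:8]1=[CH:3][CH2:1][O:6][S@@:5](=O)[CH2:9]1`

Six atoms, C1, C3, C8, C9, S5 and O6, form the ring of the reacting atoms at the saddle point of this step, and every bond that changes lies in that ring. The calculation calls the shape of this transition state exo. Written out, the reaction is `CC(C)(C)[C:8]1=[CH:3][CH2:1][O:6][S@@:5](=O)[CH2:9]1>>CC(C)(C)[C:8]([CH:3]=[CH2:1])=[CH2:9].O=[S:5]=[O:6]`.

As someone who makes molecules, I start by walking round the reactant `CC(C)(C)[C:8]1=[CH:3][CH2:1][O:6][S@@:5](=O)[CH2:9]1` with a pencil. It is a ring of six atoms as drawn. C8 carries the tert-butyl group and a double bond to C3. C3 is joined to the methylene carbon C1, C1 is joined to O6, and O6 is joined to S5. S5 carries a further oxygen outside the ring and is joined to the methylene carbon C9, and C9 closes the ring back to C8.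

The right-hand side holds the diene `[CH2:1]=[CH:3][C:8](=[CH2:9])C(C)(C)C` and sulfur dioxide `O=[S:5]=[O:6]`. The ring loses its sulfur and both oxygens as one unit, and two bonds tie that unit to carbon. Now the electron pairs can be pushed round the ring. C9-S5 breaks, and its pair goes into C9-C8, which rises to a double bond. C8-C3 drops to a single bond, and its pair goes into C3-C1, which rises to a double bond. C1-O6 breaks, and its pair goes into O6-S5, which rises to a double bond. The four carbons C9, C8, C3 and C1 stay linked in that sequence, and the tert-butyl group stays on C8, an inner carbon of the diene.

Each number in a solvent rests on single points at the gas-phase geometries, in electronic energy at B3LYP-D3(BJ)/def2-SVP, and is set against the gas phase; the barrier is counted from the minimum at the reactant end of the path; up to 0.5 kcal/mol counts as about the same.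

In the calculation, the ring opening has a barrier of 19.2 kcal/mol in the gas phase.

The conductor-like model raises the barrier by 0.1 kcal/mol in acetonitrile and raises it by 0.1 kcal/mol in toluene: both count as about the same as in the gas phase.

The oxygen outside the ring stays on S5 and ends as the second oxygen of `O=S=O`.

SMD raises the barrier by 0.3 kcal/mol in acetonitrile and raises it by 0.3 kcal/mol in toluene: both count as about the same as in the gas phase.

The conductor-like model and SMD lie within 0.5 kcal/mol of each other in the barrier, for each solvent.

The charges are IAO charges.

The labelled atoms are the ring atoms C1, C3, C8, C9, S5 and O6 as drawn, and at them C9-S5 and C1-O6 break, C9-C8, C3-C1 and O6-S5 rise to double bonds, and C8-C3 drops to a single bond.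

The labelled atoms bear 0.22 e more charge, whatever its sign, at the transition state than at the reactant end of the path.

Of every 100 steps computed alike whose labelled atoms bear over 0.10 e more charge, signs aside, at the transition state, acetonitrile in the conductor-like model lowers the barrier in 64, leaves it about the same in 20 and raises it in 16: this step is one of the 20 with about the same barrier; in SMD acetonitrile leaves this step's barrier about the same.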